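The bonds to be made and broken are read from the labelled reaction `CC(C)(C)/[CH:4]=[CH:8]\[CH2:3][SiH3:1]>>CC(C)(C)[C@@H:4]([CH:8]=[CH2:3])[SiH3:1]`: Si1-C4 is the bond to be made, and Si1-C3 is the bond to be broken. The step drawn here, read from left to right, is a 1,3-silyl shift of an allylsilane. The reactant is an open-chain allylsilane, neutral and without a ring. Its silyl group, Si1 with three hydrogens, stands on the methylene carbon C3. C3 is joined by a single bond to C8, and C8 is joined by a double bond to C4. C8 bears one hydrogen. C4 bears one hydrogen and a tert-butyl group, the one substituent on the three-carbon chain apart from the silyl group. The double bond is drawn cis: the tert-butyl group on C4 and the carbon C3 on C8 stand on the same side of it. In the reactant, Si1 has no bond to C4, and C8 lies between C3 and C4 along the chain. The product is an isomer of the reactant, also neutral and without a ring. Its new bond is Si1-C4, and Si1 has lost its bond to C3. C3-C8 rises to a double bond, and C8-C4 drops to a single bond. C3 is now a terminal methylene end with two hydrogens. C4 now bears a hydrogen, the tert-butyl group, the silyl group and a vinyl group through C8. These four different groups make C4 a stereocentre, and the product is drawn as one configuration at that carbon. Electronic energies in the gas phase, barriers from the reactant at its lowest located minimum; both levels on geometries from B3LYP-D3(BJ)/def2-SVP. Between B3LYP-D3(BJ)/def2-SVP and B3LYP-D3(BJ)/def2-TZVP this step's barrier moves by -1.4 kcal/mol: from 52.3 kcal/mol to 50.9 kcal/mol. The class's own record, 34 steps computed alike: a median move of -1.3 kcal/mol, eight of ten from -1.6 kcal/mol to -1.1 kcal/mol: this step lies inside that span. A next step of this class computed alike: its barrier at B3LYP-D3(BJ)/def2-SVP plus the class's median, give or take 0.3 kcal/mol, is what to expect at B3LYP-D3(BJ)/def2-TZVP: it held in eight of ten or more of these steps. On this step itself 52.3 kcal/mol with the median added gives 51.0 kcal/mol, 0.1 kcal/mol from the 50.9 kcal/mol at B3LYP-D3(BJ)/def2-TZVP: within that allowance.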